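`Clc1ccccc1[C:5]#[N+:3][O-:2].CS[CH:8]=[CH2:7]`

At the saddle point the reacting atoms O2, N3, C5, C8 and C7 form a ring of five atoms. Three of them come from `Clc1ccccc1[C:5]#[N+:3][O-:2]`, where C5 carries the chlorophenyl group and is drawn with a triple bond to N3, which bears the formal positive charge beside the negative O2. The other two come from `CS[CH:8]=[CH2:7]`, in which C8 carries the methylthio group and C7 is the methylene end. The product `CS[C@@H:8]1[C:5](c2ccccc2Cl)=[N:3][O:2][CH2:7]1` shows what has to happen. C5-C8 forms and O2-C7 forms, so a ring closes. C5-N3 drops to a double bond, and C8-C7 drops to a single bond. The carbon that bears sulfur thus ends up next to the carbon that bears the aryl group, and oxygen is joined to the methylene carbon.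

How high does the saddle point of this step stand, and how does the number depend on the level at which the energy is evaluated? The saddle point and the minima on both sides were optimised at B3LYP-D3(BJ)/def2-SVP, and every other level is a single point on those structures. As a convention, what follows is electronic energy at B3LYP-D3(BJ)/def2-SVP in the gas phase wherever nothing else is named, with each barrier counted from the separated molecules. With the geometries' own level the step has a barrier in electronic energy above the separated molecules at B3LYP-D3(BJ)/def2-SVP in the gas phase that comes to 11.9 kcal/mol. The ring closure comes with a -41.3 kcal/mol reaction energy in electronic energy between the separate, relaxed molecules of the two sides at B3LYP-D3(BJ)/def2-SVP in the gas phase.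

What do the remaining levels give for the same step? The calculation finds a barrier in electronic energy above the separated molecules at B3LYP/6-31G(d)//B3LYP-D3(BJ)/def2-SVP in the gas phase that comes to 19.7 kcal/mol. As a shift, set against B3LYP-D3(BJ)/def2-SVP, B3LYP/6-31G(d)//B3LYP-D3(BJ)/def2-SVP raises the barrier, counted from the separated molecules, by 7.9 kcal/mol, both in electronic energy in the gas phase. Its companion for the two sides is a -35.4 kcal/mol reaction energy in electronic energy between the separate, relaxed molecules of the two sides at B3LYP/6-31G(d)//B3LYP-D3(BJ)/def2-SVP in the gas phase.

Next in line is a barrier in electronic energy above the separated molecules at M06-2X/6-311+G(d,p)//B3LYP-D3(BJ)/def2-SVP in the gas phase that comes to 17.8 kcal/mol. Here, set against B3LYP-D3(BJ)/def2-SVP, M06-2X/6-311+G(d,p)//B3LYP-D3(BJ)/def2-SVP raises the barrier, counted from the separated molecules, by 5.9 kcal/mol, both in electronic energy in the gas phase. Beside it stands a -46.4 kcal/mol reaction energy in electronic energy between the separate, relaxed molecules of the two sides at M06-2X/6-311+G(d,p)//B3LYP-D3(BJ)/def2-SVP in the gas phase.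

The remaining single points yield a barrier in electronic energy above the separated molecules at ωB97X-D/def2-TZVP//B3LYP-D3(BJ)/def2-SVP in the gas phase that comes to 20.2 kcal/mol. For the two sides they yield a -41.3 kcal/mol reaction energy in electronic energy between the separate, relaxed molecules of the two sides at ωB97X-D/def2-TZVP//B3LYP-D3(BJ)/def2-SVP in the gas phase. For the barrier, set against B3LYP-D3(BJ)/def2-SVP, ωB97X-D/def2-TZVP//B3LYP-D3(BJ)/def2-SVP raises the barrier, counted from the separated molecules, by 8.3 kcal/mol, both in electronic energy in the gas phase.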